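What can be read off the drawings before any energy is known? The dipole `[O-:4][N+:7]#[C:2]Br` carries a bromine on C2, which is joined to N7, and N7 bears O4 with its formal negative charge. The partner `[CH2:9]=[CH:6]COC(=O)C=C` has two alkene units. The one that reacts is C6 and C9 of the allyl group: C9 is a terminal methylene end, and C6 bears the methylene group that leads on to the ester oxygen. The acrylate double bond is left as it is drawn. C2-C9 forms and O4-C6 forms, and the product `C=CC(=O)OC[C@@H]1CC(Br)=NO1` holds a ring of five atoms with the ester-bearing methylene on the carbon next to oxygen.

How high would one place the climb from the drawings alone? The forecaster reasoned that the ester is cut off from C6 by a methylene, so that the alkene should behave as an ordinary terminal one. It thought that bromine on C2 should make the dipole more electrophilic and bring the barrier down somewhat. The forecaster argued that two pi bonds would be traded for two sigma bonds, and that the loss of dipolar character should add to a strongly negative reaction energy.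

A number means nothing until its convention is fixed: the level is ωB97M-V/def2-TZVP//B3LYP-D3(BJ)/def2-SVP in the gas phase and the energies are given in electronic energy, unless something else is named; a barrier is counted from the separated molecules. For the saddle point the calculation finds a barrier in electronic energy above the separated molecules at ωB97M-V/def2-TZVP//B3LYP-D3(BJ)/def2-SVP in the gas phase that comes to 9.0 kcal/mol. On that height, the blind forecast of 11.0 kcal/mol for the barrier in electronic energy above the separated molecules at ωB97M-V/def2-TZVP//B3LYP-D3(BJ)/def2-SVP in the gas phase lies 2.0 kcal/mol over the calculated value and counts as a hit. And where does the product lie? Computed for the whole step is a reaction energy in electronic energy between the separate, relaxed molecules of the two sides at ωB97M-V/def2-TZVP//B3LYP-D3(BJ)/def2-SVP in the gas phase that comes to -59.9 kcal/mol. The blind forecast of -46.0 kcal/mol for the reaction energy in electronic energy between the separate, relaxed molecules of the two sides at ωB97M-V/def2-TZVP//B3LYP-D3(BJ)/def2-SVP in the gas phase lies 13.9 kcal/mol over the calculated value.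

Is the electronic energy the quantity to quote? Step by step: going from electronic energy to electronic energy with zero-point energy at B3LYP-D3(BJ)/def2-SVP in the gas phase moves the barrier, counted from the separated molecules, by 0.8 kcal/mol, which counts as about the same. Next, going from electronic energy to enthalpy at B3LYP-D3(BJ)/def2-SVP in the gas phase moves the barrier, counted from the separated molecules, by 0.1 kcal/mol, which counts as about the same. The free energy of activation is the difference in free energy between the transition state and the chosen starting point, the quantity that enters the rate expression. With the harmonic treatment, going from electronic energy to free energy (harmonic, 1 atm) at B3LYP-D3(BJ)/def2-SVP in the gas phase raises the barrier, counted from the separated molecules, by 13.0 kcal/mol. What do the treatment of the low modes and the standard state make of it? The answer is a barrier in free energy (low modes after Grimme, 1 M) above the separated molecules at ωB97M-V/def2-TZVP//B3LYP-D3(BJ)/def2-SVP in the gas phase that comes to 20.5 kcal/mol.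

One question remains: from where is the count taken? The two molecules can form a complex, and from that zero the same saddle point has a barrier in electronic energy above the complex of the two partners at ωB97M-V/def2-TZVP//B3LYP-D3(BJ)/def2-SVP in the gas phase that comes to 15.2 kcal/mol.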